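Notes to self on this step, the reaction as drawn: `c1cncc([C:2]2=[CH:6][CH2:3][C:4](=[O:5])[CH2:1]2)c1>>[O+:5]#[C-:4].c1cncc([C:2]([CH:6]=[CH2:3])=[CH2:1])c1`.

Start with what sits where. The reactant ring has five atoms, in the order C1, C2, C6, C3, C4. C4 is the ketone carbon, double-bonded to O5, and its two ring neighbours are the methylene carbons C1 and C3. The ring double bond is C6-C2. C2 carries a six-membered ring with one nitrogen, attached through the carbon two bonds from that nitrogen, while C6 carries one hydrogen. The two methylene carbons therefore differ in their neighbours: C1 stands next to C2, which bears the nitrogen ring, and C3 stands next to C6, which bears the hydrogen. The nitrogen ring is drawn the same on both sides and carries no labels.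

Now the bookkeeping. The right-hand side has two molecules: carbon monoxide, made of C4 and O5, and an open-chain diene with the carbon chain C1, C2, C6, C3. C4 has to part from both methylene carbons, so C3-C4 breaks and C1-C4 breaks in the same step, and the five-membered ring is lost. Two bonds break and none forms. The remaining four carbons reorganise their double bonds: C3-C6 rises to a double bond, C2-C1 rises to a double bond, and C6-C2 drops to a single bond. C1 and C3 become the two methylene ends of the diene, and C2 and C6 are its inner carbons, with the nitrogen ring still on C2. The carbon-oxygen bond C4-O5 is drawn double on the left and triple on the right. One molecule goes in and two come out.

How high is the saddle point for this loss of carbon monoxide?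

Energies are electronic, at B3LYP-D3(BJ)/def2-SVP; the barrier is counted from the minimum at the reactant end of the path; each number in a solvent rests on single points at the gas-phase geometries and is set against the gas phase; 0.5 kcal/mol or less counts as about the same. The calculation gives this ring opening a barrier of 54.7 kcal/mol in the gas phase. In the conductor-like model acetonitrile raises the barrier by 2.4 kcal/mol and toluene raises it by 1.3 kcal/mol. In SMD acetonitrile raises the barrier by 4.4 kcal/mol and toluene raises it by 3.4 kcal/mol. For toluene SMD leaves the barrier 2.1 kcal/mol above the conductor-like model's, the larger of the two gaps between the models. Charges are IAO charges. The labelled atoms are the five ring atoms C1, C2, C3, C4 and C6 of the ketone plus its oxygen O5: at them C3-C4 and C1-C4 break, C3-C6 and C2-C1 rise to double bonds, C6-C2 drops to a single bond, and C4-O5 goes from drawn double to drawn triple. The labelled atoms bear 0.39 e less charge, whatever its sign, at the transition state than at the reactant end of the path. In every 100 steps computed alike whose labelled atoms bear over 0.10 e less charge, signs aside, at the transition state, acetonitrile in the conductor-like model lowers the barrier in 31, raises it in 33 and leaves it about the same in 36: this step belongs to the 33 with the higher barrier; in SMD acetonitrile raises this step's barrier.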